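`COc1ccc([CH:7]=[N+:2]=[N-:4])cc1.CS[CH:9]=[CH2:6]`

Which bonds have to be made and which broken among C7, N2, N4, C6 and C9 in `COc1ccc([CH:7]=[N+:2]=[N-:4])cc1.CS[CH:9]=[CH2:6]>>COc1ccc([C@@H:7]2[N:2]=[N:4][C@H:9](SC)[CH2:6]2)cc1`? As drawn, from left to right, this step is a 1,3-dipolar cycloaddition of a diazo compound to an alkene. C7-C6 forms as a new bond, and N4-C9 forms as a new bond. C7-N2 drops to a single bond, and C6-C9 drops to a single bond. N2 and N4 are joined by a double bond as drawn on both sides of the arrow. Every pair of atoms joined on the left stays joined on the right, so nothing breaks as drawn.

What does the diazo compound bring to C7, N2 and N4? It holds these atoms as a chain of three: C7 is double-bonded to N2, and N2 is double-bonded to N4. As drawn, N2 has a formal positive charge and N4 a formal negative charge. C7 bears one hydrogen and a phenyl ring, and that ring has a methoxy group on the carbon para to C7. N2 stands in the middle of the chain and bears no substituent. N4 is the end of the chain and bears none either.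

What does the alkene bring to C6 and C9? These are its two carbons, joined by a double bond. C9 bears one hydrogen and a sulfur atom, and the sulfur carries a methyl group. C6 is a methylene end with two hydrogens.

Which end meets which? The methylene end C6 joins C7, the carbon with the phenyl ring. The terminal nitrogen N4 joins C9, the carbon with the sulfur atom.

What does the product look like? Going round its ring, one passes C7, N2, N4, C9 and C6, and C6 is bonded to C7 again. N2 and N4 carry no formal charge here. C7 has its hydrogen and its phenyl ring, with single bonds to N2 and C6. C9 has its hydrogen and its sulfur group, with single bonds to N4 and C6. C6 is a methylene group between C7 and C9. C7 and C9 are each drawn with a defined configuration.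

What do the reacting atoms form on the way? At the saddle point, C7, N2, N4, C9 and C6 form a ring of five atoms. A path followed from that saddle point down to both ends links the complex of the two partners with the ring product.

Energies are electronic, at B3LYP-D3(BJ)/def2-SVP in the gas phase, counted from the complex of the two partners; how far a bond has come means the share made of its change in Wiberg bond order between the path's two ends. 17.2 kcal/mol up to the saddle point, -23.7 kcal/mol from end to end of the path. The saddle point in numbers: C7-C6 2.19 Å (bond order 0.37) and N4-C9 2.31 Å (bond order 0.29). On the mean the two forming bonds have come 34% of their way at the saddle point; the 657 steps of its class computed alike show a median of 34%, eight of ten between 27% and 39%: this step lies inside that span. Cut in two at their median reaction energy, -23.3 kcal/mol, these steps part so: the more downhill half has its saddle points at a median of 32%, the other half at 37%: in this class the bonds have come less far at the saddle points of the more downhill steps; this step is of the more downhill half. Three classes, computed alike and ordered by their median reaction energies, each with that median and, behind it, the median of how far the bonds have come at its saddle points: a 1,3-dipolar cycloaddition of an azomethine ylide to an alkene, 258 steps: -43.0 kcal/mol, 27%; this step's class, 657 steps: -23.3 kcal/mol, 34%; a 1,3-shift of a silyl group from nitrogen to oxygen, 46 steps: +9.2 kcal/mol, 51%. A next step of this step's class has 7 points to allow for around the class's median: eight of ten or more of its steps keep within that; less far the more downhill that next step is. For steps of this kind the more reliable ωB97M-V/def2-TZVP puts the reaction energy about 8 kcal/mol lower than B3LYP-D3(BJ)/def2-SVP does, which would make it about -32 kcal/mol for this step. At ωB97M-V/def2-TZVP the median reaction energy for this step's class would be about -31 kcal/mol in place of -23.3 kcal/mol. At ωB97M-V/def2-TZVP the median reaction energy for the 1,3-dipolar cycloaddition of an azomethine ylide to an alkene would be about -52 kcal/mol in place of -43.0 kcal/mol.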